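`CC(=O)O/[CH:6]=[CH:9]/[CH:4]=[CH2:3].C[C:8](c1ccco1)=[S:5]>>CC(=O)O[C@@H:6]1[CH:9]=[CH:4][CH2:3][S:5][C@:8]1(C)c1ccco1`

`CC(=O)O/[CH:6]=[CH:9]/[CH:4]=[CH2:3].C[C:8](c1ccccc1)=[S:5]>>CC(=O)O[C@@H:6]1[CH:9]=[CH:4][CH2:3][S:5][C@:8]1(C)c1ccccc1`

The two reactions drawn here belong to one class: read from left to right, each is a hetero-Diels-Alder reaction of a diene with a thiocarbonyl compound.

Note to self: the one change is the aryl group on C8, a 2-furyl ring in the 2-furyl member and a phenyl ring in the phenyl member. The 2-furyl ring has five members, one of them oxygen, and is joined to C8 through the carbon next to that oxygen; the phenyl ring is a six-membered all-carbon ring. Either way the group stands directly on a reacting atom: C8 takes on a new bond in the reaction. Everything else is shared. The diene is the same molecule in both members, a butadiene with an acetoxy group on the terminal carbon C6 and a plain methylene end at C3, the chain running C6, C9, C4, C3. The partner is a thioketone: C8 carries a methyl group and the aryl group and is double-bonded to S5. In both members two new bonds form, C6-C8 and C3-S5. No bond is drawn as breaking outright. C8-S5 drops to a single bond, C6-C9 drops to a single bond and C4-C3 drops to a single bond, while C9-C4 rises to a double bond. Each product is a six-membered sulfur ring, read round as C6, C9, C4, C3, S5, C8. C6 keeps the acetoxy group, C3 is a methylene bonded to S5, and C8 bears the methyl group, the aryl group and its ring bonds to C6 and S5.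

All barriers here are electronic energies in the gas phase; both levels use one set of geometries, optimised at B3LYP-D3(BJ)/def2-SVP; gaps of 1.0 kcal/mol or less are left uncalled; for either member a barrier is the height above the separated molecules. Each member's transition state is the endo one; the exo paths are not compared here.

The barriers at M06-2X/def2-TZVP are 14.1 kcal/mol for the 2-furyl member and 11.5 kcal/mol for the phenyl member; the gap is 2.6 kcal/mol, and the lower barrier is the phenyl member's.

The 2-furyl member comes to a barrier of 15.1 kcal/mol at ωB97M-V/def2-TZVP, the phenyl member to one of 12.9 kcal/mol, a gap of 2.2 kcal/mol with the phenyl member as the lower.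

The barriers move by +1.0 kcal/mol for the 2-furyl member and by +1.4 kcal/mol for the phenyl member between M06-2X/def2-TZVP and ωB97M-V/def2-TZVP; the phenyl member's barrier less the 2-furyl member's makes a gap of -2.6 kcal/mol before the change and of -2.2 kcal/mol after, a move of 0.4 kcal/mol.

Taking the counted pairs of the class together, 31 pairs of 52 reactions, the same change of level moves a barrier by 0.7 kcal/mol in the median and a pair's gap by 0.1 kcal/mol, sizes without sign; eight of ten gaps move by 0.2 kcal/mol or less; 16 of the pairs have a gap that is called at M06-2X/def2-TZVP: at ωB97M-V/def2-TZVP the order is kept in 14 of these, turned round in none and too close to call in 2; the class's count takes in this pair too.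

Should a further pair of this class come up, the gap at ωB97M-V/def2-TZVP is estimated as the gap at M06-2X/def2-TZVP, plus or minus 0.2 kcal/mol in eight cases of ten; a single barrier is another matter: its median move, 0.7 kcal/mol, is at least twice the gap's, 0.1 kcal/mol; the 0.2 kcal/mol comes from the spread of the gaps' moves and says nothing of the error of either level.

This pair's gap moves by 0.4 kcal/mol, beyond the allowance of 0.2 kcal/mol; the pair's order holds: the phenyl member has the lower barrier at M06-2X/def2-TZVP and at ωB97M-V/def2-TZVP.

How often such an estimate holds was counted on some computed cases of the class; for further cases it may hold less often.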